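`Br[C:4]([CH:1]=[CH2:9])=[CH2:3].COC(=O)[C:6](CO)=[CH2:7]>>COC(=O)[C@@:6]1(CO)[CH2:9][CH:1]=[C:4](Br)[CH2:3][CH2:7]1`

`Br[C:4]([CH:1]=[CH2:9])=[CH2:3].COC(=O)[C:6](F)=[CH2:7]>>COC(=O)[C@@:6]1(F)[CH2:9][CH:1]=[C:4](Br)[CH2:3][CH2:7]1`

Read from left to right, both reactions drawn here are of one class: each is a Diels-Alder reaction.

A single group separates the two reactions: C6, an atom of the dienophile at which a new ring bond forms, carries a hydroxymethyl group in the hydroxymethyl member and a fluorine atom in the fluoro member. The rest of the drawing is shared. The diene is a butadiene, its four carbons in the chain C9, C1, C4, C3, with a bromine atom on the inner carbon C4. The dienophile is a methyl acrylate: its double bond joins C6 to the methylene end C7, and the methoxycarbonyl group stands on C6 as well. Two new bonds form, C9-C6 and C3-C7, and no bond is drawn as broken. C9-C1, C4-C3 and C6-C7 each drop to a single bond, and C1-C4 rises to a double bond. The products are bromocyclohexenes: the six-membered ring runs C6, C9, C1, C4, C3, C7 and holds its one double bond between C1 and C4. In each product C6 is a ring carbon with no hydrogen, and the group that differs between the members stays on it beside the ester.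

Electronic energy and the gas phase hold for every barrier here; both members' barriers are counted from the separated molecules; no lower barrier is named where the two lie within 1.0 kcal/mol; the geometries come from B3LYP-D3(BJ)/def2-SVP for both levels.

The barriers at M06-2X/def2-TZVP are 16.3 kcal/mol for the hydroxymethyl member and 17.6 kcal/mol for the fluoro member, a gap of 1.3 kcal/mol with the hydroxymethyl member as the lower.

At ωB97M-V/def2-TZVP the barrier is 17.1 kcal/mol for the hydroxymethyl member and 18.6 kcal/mol for the fluoro member, a gap of 1.5 kcal/mol with the hydroxymethyl member as the lower.

With the change of level the hydroxymethyl member's barrier moves by +0.8 kcal/mol and the fluoro member's by +1.0 kcal/mol; with its sign, as the fluoro member's barrier less the hydroxymethyl member's, the gap reads +1.3 kcal/mol and then +1.5 kcal/mol: a move of 0.2 kcal/mol.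

Among 3,577 counted pairs that 3,821 reactions of the class form, the sizes of the moves have these medians: 0.8 kcal/mol for a barrier, 0.2 kcal/mol for a gap; for eight of ten gaps the move is 0.3 kcal/mol or less; counted over the 1,957 pairs whose gap is called at M06-2X/def2-TZVP: the same order at ωB97M-V/def2-TZVP in 1,832, the other order in none, too close to call in 125; this pair is among those counted.

With a further pair of the class in view, the gap at ωB97M-V/def2-TZVP is estimated as the gap at M06-2X/def2-TZVP, plus or minus 0.3 kcal/mol in eight cases of ten; against a gap's 0.2 kcal/mol, a barrier's own median move is 0.8 kcal/mol: twice as much or more; the 0.3 kcal/mol comes from the spread of the gaps' moves and holds nothing of the error of either level.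

This pair's own move of the gap, 0.2 kcal/mol, lies within the 0.3 kcal/mol of eight in ten; the hydroxymethyl member has the lower barrier at M06-2X/def2-TZVP and at ωB97M-V/def2-TZVP alike: the order holds.

How often such an estimate holds was counted on some computed cases of the class; for further cases it may hold less often.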